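In `C1CC[CH:8]=[N+:5]([O-:7])C1.CCOC[C:9]#[CH:1]>>CCOC[C:9]1=[CH:1][C@H:8]2CCCC[N:5]2[O:7]1`, two bonds have to be made, C8-C1 and O7-C9. No bond breaks as drawn. As drawn, from left to right, this step is a 1,3-dipolar cycloaddition of a nitrone to an alkyne.

The nitrone `[O-:7][N+:5]1=[CH:8]CCCC1` is a six-membered ring of N5, C8 and four methylene groups. C8 carries one hydrogen and is double-bonded to N5. N5 bears a formal positive charge, and O7, bound to N5 alone, bears a formal negative charge. The alkyne `[CH:1]#[C:9]COCC` is terminal: C1 carries the hydrogen, and C9 carries a methylene group that leads through an oxygen atom to an ethyl group. Joining C8 to C1 and O7 to C9 closes a five-membered ring of C8, N5, O7, C9 and C1 in `CCOC[C:9]1=[CH:1][C@H:8]2CCCC[N:5]2[O:7]1`. This ring shares the C8-N5 bond with the six-membered ring, so the product is bicyclic. In the same step C8-N5 drops to a single bond, and N5 and O7 lose their formal charges. C1-C9, a triple bond in the alkyne, stands as a double bond in the drawn product, and C1 still carries its hydrogen. O7 is then bound to N5 and C9. C8 is a stereocentre in the drawn product, with N5, C1, a ring methylene group and a hydrogen as its four neighbours.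

Here the level is B3LYP-D3(BJ)/def2-SVP in the gas phase, energies are told in electronic energy and a barrier is measured from the complex of the two partners, save where something else is named. Charges are IAO charges and bond orders are Wiberg bond orders in the IAO basis. For the pairs C8, C1 and O7, C9, once 3% of the stretch of the path in which the bonds change lies behind, the electronic energy at B3LYP-D3(BJ)/def2-SVP in the gas phase has come to 5.1 kcal/mol above the complex of the two partners; C8-C1 measures 2.62 Å (bond order 0.07), O7-C9 measures 2.53 Å (0.07).

Where does the transition state lie? The transition state is reached at 40% of the stretch of the path in which the bonds change. How high does it stand? The calculation gives a barrier that comes to 11.9 kcal/mol above the complex of the two partners, in electronic energy at B3LYP-D3(BJ)/def2-SVP in the gas phase. Beside it stands a barrier that comes to 15.2 kcal/mol above the complex of the two partners, in electronic energy at ωB97M-V/def2-TZVP//B3LYP-D3(BJ)/def2-SVP in the gas phase. What do C8-C1 and O7-C9 measure at that point? Once 40% of the stretch of the path in which the bonds change lies behind, the electronic energy at B3LYP-D3(BJ)/def2-SVP in the gas phase has come to 11.9 kcal/mol above the complex of the two partners; C8-C1 measures 2.16 Å (bond order 0.35), O7-C9 measures 2.14 Å (0.29). Is this transition state early or late? Judged by how far the bond changes have come at the transition state, 31% on average (under 40% early, over 60% late), the transition state is early; the per cent of the stretch says where it lies on the way, which is another measure. The path has a single stage.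

Then, for C8-C1 and O7-C9, once 97% of the stretch of the path in which the bonds change lies behind, the electronic energy at B3LYP-D3(BJ)/def2-SVP in the gas phase has come to 29.7 kcal/mol below the complex of the two partners; C8-C1 measures 1.58 Å (bond order 0.96), O7-C9 measures 1.45 Å (0.97). From the point at 97% of that stretch the energy has 15.4 kcal/mol yet to fall to the minimum at the product end of the path. The step has a reaction energy that comes to -45.1 kcal/mol between the minima at the two ends of the path, in electronic energy at B3LYP-D3(BJ)/def2-SVP in the gas phase.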